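`Br[C:9]#[N+:1][O-:3].COc1ccc(C[C:2]#[CH:8])cc1>>COc1ccc(C[c:2]2[c:9](Br)[n:1][o:3][cH:8]2)cc1`

`[CH:9]#[N+:1][O-:3].COc1ccc(C[C:2]#[CH:8])cc1>>COc1ccc(C[c:2]2[cH:9][n:1][o:3][cH:8]2)cc1`

Each of the two reactions drawn here, read from left to right, is a 1,3-dipolar cycloaddition of a nitrile oxide to an alkyne.

Same in the bromo member and the hydrogen member: the alkyne partner. It is a terminal alkyne with a triple bond between C2 and C8. C8 carries a hydrogen atom. C2 carries a methylene group, and that methylene links to a benzene ring with a methoxy group in the para position. The other partner in each member is a nitrile oxide: C9 is triple-bonded to N1, and N1 is single-bonded to O3, with a formal plus charge on N1 and a formal minus charge on O3.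

The bond changes as drawn are shared by both members. Two bonds form: C9-C2 and O3-C8. No bond breaks in the drawing. The atoms C2, C9, N1, O3 and C8 end up joined in one ring of five atoms.

The one group that differs is the group on C9: a bromine atom in the bromo member, a hydrogen atom in the hydrogen member. It sits directly on a reacting atom, one of the two ends of the new bond C9-C2.

Each product is an isoxazole. C2 holds the methoxybenzyl group and C8 holds a hydrogen atom in both. C9 holds bromine in the bromo member's product and hydrogen in the hydrogen member's product.

Two barriers that lie 1.0 kcal/mol or less apart count as too close to call; both media use one set of geometries, optimised in the gas phase; for either member a barrier is the height above the separated molecules; all barriers here are electronic energies from one level, B3LYP-D3(BJ)/def2-SVP.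

In the gas phase the barrier is 6.5 kcal/mol for the bromo member and 11.3 kcal/mol for the hydrogen member: the two lie 4.8 kcal/mol apart, and the bromo member has the lower barrier.

For the bromo member the barrier in a conductor-like polarizable continuum model of acetonitrile is 8.9 kcal/mol, for the hydrogen member it is 13.8 kcal/mol; between the two lies a gap of 4.9 kcal/mol, the bromo member being the lower.

The change from the gas phase to the conductor-like model of acetonitrile moves the bromo member's barrier by +2.4 kcal/mol and the hydrogen member's by +2.5 kcal/mol; with its sign, as the hydrogen member's barrier less the bromo member's, the gap reads +4.8 kcal/mol and then +4.9 kcal/mol: a move of 0.1 kcal/mol.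

Taking the counted pairs of the class together, 101 pairs of 82 reactions, a single barrier moves by a median of 2.0 kcal/mol, the gap of a pair by a median of 0.3 kcal/mol, signs left aside; eight of ten gaps stay within 0.9 kcal/mol; 51 of the pairs have a gap that is called in the gas phase: in the conductor-like model of acetonitrile the order is kept in 43 of these, turned round in none and too close to call in 8; this pair is among those counted.

With a further pair of the class in view, carry the gap over from the gas phase to the conductor-like model of acetonitrile unchanged and allow 0.9 kcal/mol, which covers eight cases of ten; a barrier by itself moves by 2.0 kcal/mol in the median, at least twice as far as a gap (0.3 kcal/mol); the 0.9 kcal/mol comes from the spread of the gaps' moves and says nothing of the error of the continuum model.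

For this pair the gap's move is 0.1 kcal/mol: within the 0.9 kcal/mol that covers eight cases of ten; the order of the two holds, with the bromo member the lower in the gas phase as in the conductor-like model of acetonitrile.

How often such an estimate holds was counted on some computed cases of the class; for further cases it may hold less often.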